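The forecaster could see the two structures, the bonds that change, the level and the medium. It could see no number of the calculation: no energy, no length, no bond order.

The reaction as drawn is `CC[S@@:1](=O)c1cc(F)cc(F)c1.FC(F)(F)[C:3](=[O:6])[O:5][OH:2]>>CC[S@@:1](=O)(c1cc(F)cc(F)c1)=[O:2].FC(F)(F)[C:3]([OH:6])=[O:5]`.

As drawn, from left to right, this step is an oxidation of a sulfoxide to a sulfone by a peracid.

Partner A is `CC[S@@:1](=O)c1cc(F)cc(F)c1`, which bears S1, and partner B is `[O:6]=[C:3]([O:5][OH:2])C(F)(F)F`, which bears O2, C3, O5, O6 and H2.

What does the drawing fix? S1 carries the ethyl group, the ring with two fluorine atoms and one oxygen. O2 is the outer oxygen of the peroxide chain and bears H2. O5 links O2 to C3, and O6 is the carbonyl oxygen on C3, which also bears the trifluoromethyl group. S1-O2 forms and O2-O5 breaks. O2-H2 breaks and H2-O6 forms. In the drawing C3-O6 drops to a single bond while O5-C3 rises to a double bond. The oxygen O2 ends on S1, and H2 ends on O6.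

What barrier should such a step have? The forecaster reasoned that the trifluoromethyl group would make the peracid a strong oxygen donor. It reasoned that an already oxidised sulfur would have a weak lone pair, and that the two fluorine atoms on the ring would weaken it further. The forecaster concluded that the barrier would lie above that of a sulfide oxidation, and that the activated peracid would offset part of that.

What should the transition state look like? The forecaster reasoned that a weak sulfur nucleophile would need O2-O5 stretched toward cleavage before the new bond to sulfur gained strength. The forecaster expected H2 to move late and to stay essentially attached to O2. The forecaster judged that the geometry would sit between reactant and product and lean to neither side, which would make the transition state central.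

How high is the climb? The level is PBE0-D3(BJ)/def2-TZVP//B3LYP-D3(BJ)/def2-SVP in the gas phase and the energies are given in electronic energy, unless something else is named; a barrier is counted from the separated molecules. In the calculation, the barrier in electronic energy above the separated molecules in the gas phase, always with the saddle point and the minima on both sides as optimised at B3LYP-D3(BJ)/def2-SVP, comes to 14.7 kcal/mol at M06-2X/6-31G(d), 5.6 kcal/mol at PBE0-D3(BJ)/def2-SVP and 6.7 kcal/mol at PBE0-D3(BJ)/def2-TZVP. The blind forecast of 16.0 kcal/mol for the barrier in electronic energy above the separated molecules at PBE0-D3(BJ)/def2-TZVP//B3LYP-D3(BJ)/def2-SVP in the gas phase lies 9.3 kcal/mol over the calculated value.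

For the step as a whole, the computed profile has a reaction energy in electronic energy between the separate, relaxed molecules of the two sides at PBE0-D3(BJ)/def2-TZVP//B3LYP-D3(BJ)/def2-SVP in the gas phase that comes to -73.5 kcal/mol.

Now the peroxide bond. The path starts with O2-O5 measuring 1.43 Å at the reactant end of the path and reaches O2-O5 measuring 1.74 Å at the transition state. The forecast of 1.90 Å for O2-O5 is 0.16 Å longer than the calculated value.

What of the bond that ties the proton to its oxygen? The optimised structures have O2-H2 measuring 0.99 Å at the reactant end of the path and O2-H2 measuring 1.00 Å at the transition state. The forecast of 1.04 Å for O2-H2 is 0.04 Å longer than the calculated value and counts as a hit.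

That leaves the two bonds that form. The saddle point shows S1-O2 measuring 2.22 Å and H2-O6 measuring 1.82 Å. The far end of the path brings S1-O2 measuring 1.48 Å at the product end of the path and H2-O6 measuring 1.00 Å.

Next come the electrons. The bond orders are of Wiberg's kind, in the IAO basis and the charges are IAO charges, at B3LYP-D3(BJ)/def2-SVP. Which pair of frontier orbitals lies closer? Between the two molecules, the gap from the HOMO of partner A to the LUMO of partner B at B3LYP-D3(BJ)/def2-SVP, 4.8 eV, is smaller than the gap from the HOMO of partner B to the LUMO of partner A at B3LYP-D3(BJ)/def2-SVP, 7.4 eV. How much charge has crossed at the saddle point? Partner A has given up 0.36 e of charge at the transition state, and partner B has taken up 0.36 e of charge at the transition state. Atom by atom, the sulfur goes from S1 with a charge of 1.06 e at the reactant end of the path to S1 with a charge of 1.24 e at the transition state. The inner peroxide oxygen goes from O5 with a charge of -0.14 e at the reactant end of the path to O5 with a charge of -0.29 e at the transition state.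

What does it cost to bring the two molecules into their saddle-point shapes? The electronic distortion energy of partner A at B3LYP-D3(BJ)/def2-SVP in the gas phase, 3.1 kcal/mol, is smaller than that of partner B, 17.0 kcal/mol. Opposite that cost stands an electronic interaction energy of -18.3 kcal/mol between the two distorted partners at the transition state at B3LYP-D3(BJ)/def2-SVP in the gas phase.

How far has each bond come? At the peroxide oxygen, the bond order of O2-H2 at the transition state, 0.76, is larger than that of O2-O5, 0.57. For the two new bonds, the bond order of S1-O2 at the transition state, 0.28, is larger than that of H2-O6, 0.09. The two bonds from C3 to oxygen show O5-C3 with a bond order of 1.27 at the transition state and C3-O6 with a bond order of 1.69.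

The same question can be put as a share of each bond's whole change. O2-O5 stands at 41% of its change in bond order, while S1-O2 stands at 24% of its change in bond order. On the proton's side, H2-O6 stands at 7% of its change in bond order, and O2-H2 stands at 1% of its change in bond order. Along the path the bonds change in one stage, and along the path O2-O5 changes before S1-O2. On average the four forming and breaking bonds stand at 18% of their change in bond order at the transition state. The blind forecast that the transition state would be central does not hold: the transition state is early.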